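Which ring of atoms carries the bond changes in `[CH:6]#[N+:1][NH-:9].CN(c1ccccc1)[C:7]#[N:2]>>CN(c1ccccc1)[c:7]1[nH:9][n:1][cH:6][n:2]1`, and which bonds are new in it and which are gone?

The step drawn here, read from left to right, is a 1,3-dipolar cycloaddition of a nitrile imine to a cyano group.

The ring in question joins C6, N1, N9, C7 and N2. The nitrile imine `[CH:6]#[N+:1][NH-:9]` is a chain of three of these atoms: C6 at one end, joined to N1 by a triple bond, and N9 at the other, joined to N1 by a single bond. N1 carries the positive formal charge and N9 the negative one. Hydrogen sits on C6 and on N9. The second molecule, `CN(c1ccccc1)[C:7]#[N:2]`, supplies the two atoms of its cyano group, C7 and N2, joined by a triple bond; C7 bears a nitrogen that carries a methyl group and a phenyl group. The product `CN(c1ccccc1)[c:7]1[nH:9][n:1][cH:6][n:2]1` is one molecule, with no formal charge on any atom. Two bonds form: C6-N2 closes one side of the ring, and N9-C7 closes the other. Drawn with alternating bonds, the product has C6-N1 and N2-C7 as double bonds where the reactants have triple bonds.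

In this class two molecules become one; a single level serves throughout, B3LYP-D3(BJ)/def2-SVP in the gas phase, for geometries and harmonic frequencies too; for both reaction energies the reactant side's energy is taken off the product side's: a difference between the separate, relaxed molecules of the two sides. A correction of +6.4 kcal/mol leads from this step's reaction energy of -85.3 kcal/mol in electronic energy to -78.9 kcal/mol with zero-point energy. Joining two molecules into one turns part of their free motion into vibrations; each vibration holds zero-point energy even at absolute zero, and the product side carries more of that energy. Whatever the class, over 22,029 computed steps in which two molecules become one, the largest with 28 non-hydrogen atoms, the correction has a median of +4.5 kcal/mol, and four in five lie between +3.4 kcal/mol and +5.6 kcal/mol; without a class to go by, the estimate is the electronic reaction energy plus 4.5 kcal/mol, give or take 1.1 kcal/mol. That margin comes from the classes counted, most of them cycloadditions, and holds less often outside them. +5.4 kcal/mol is the median correction of 63 counted steps of this one class; four in five of them lie from +5.0 kcal/mol to +6.5 kcal/mol; this step lies inside that range. For a further step of the class: add 5.4 kcal/mol to its electronic reaction energy to obtain the one with zero-point energy; margin 1.1 kcal/mol, as far as that range reaches from the median; both margins are on the correction between the two kinds of energy, neither on the level's own error. Worked on this step, the rule by the count of molecules gives -80.8 kcal/mol; computed: -78.9 kcal/mol; 1.9 kcal/mol apart, outside the count's margin of 1.1 kcal/mol. The class's rule, worked likewise: -85.3 kcal/mol plus 5.4 kcal/mol gives -79.9 kcal/mol, 1.0 kcal/mol from the computed -78.9 kcal/mol, inside the class's margin of 1.1 kcal/mol; here the class's rule comes nearer.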